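On seeing the two structures, the forecaster thought of a cycloaddition between a three-atom unit with a formal charge at each of two atoms and an alkene that bears a methylthio group. To fix the names: partner A is `[CH:2]#[N+:3][CH2-:6]`, which bears C2, N3 and C6, and partner B is `[CH2:8]=[CH:9]SC`, which bears C8 and C9. As drawn, C2-C8 forms and C6-C9 forms, and the product `CS[C@H]1CC=NC1` is a five-membered ring that contains one nitrogen atom.

What did the forecaster make of the two ends of the three-atom unit? The forecaster pictured C2 as an electron-seeking carbon and C6 as an electron-giving one, probably mistakenly, since in a nitrile ylide such as this the more electron-giving end is usually the nitrile carbon, C2. It reasoned that the sulfur lone pair would push electron density onto the terminal alkene carbon C8. The forecaster concluded that the leading orbital contact should run from the filled alkene orbital at C8 to the empty orbital at C2. From this it expected C2-C8 to be the tighter of the two contacts at the transition state. The forecaster argued that sulfur would steady whatever character builds up on C9, so that the closure at C9 could wait and C6-C9 should stay the longer contact.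

How high should the climb be? The forecaster assumed that the three-atom unit would need only a slight bend. It reasoned that the alkene would be a less than ideal match for an electron-giving partner, but that the end it took to be electron-seeking should make up for this. The forecaster judged that the barrier above the complex would therefore be low. With long contacts and a low barrier in mind, it expected an early transition state.

Now the calculation, one question at a time. What must be known before anything else is the geometry of the saddle point. How long is the contact at the unsubstituted alkene carbon? The optimised structure has C2-C8 measuring 2.34 Å at the transition state. On this contact, the forecast of 2.20 Å for C2-C8 is 0.14 Å shorter than the calculated value and counts as a hit. And the contact at the carbon that bears sulfur? There the calculation finds C6-C9 measuring 2.46 Å. The forecast of 2.70 Å for C6-C9 is 0.24 Å longer than the calculated value.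

Lengths alone do not tell how much bonding is present, so a further measure has to be defined: by bond order is meant the Wiberg bond order in the IAO basis, by charge the IAO charge, at B3LYP-D3(BJ)/def2-SVP. Which values do the two contacts take? The saddle point shows a C2-C8 bond order of 0.29 at the transition state and a C6-C9 bond order of 0.26. The alkene bond itself is the next thing to ask about, and it carries a C8-C9 bond order of 1.63. Within partner A, the analysis assigns an N3-C6 bond order of 1.44. Set against the whole change of each bond, on average the two forming bonds stand at 28% of their change in bond order. Where on the path does that place the saddle point? The blind forecast that the transition state would be early holds: the saddle point is early.

Which way does charge pass between the two molecules? In the computed structure, partner A has given up 0.08 e of charge at the transition state. What do the frontier orbitals say on the two possible directions? Here the gap from the HOMO of partner B to the LUMO of partner A at B3LYP-D3(BJ)/def2-SVP, 5.4 eV, is smaller than the gap from the HOMO of partner A to the LUMO of partner B at B3LYP-D3(BJ)/def2-SVP, 6.1 eV.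

The energies remain, and a convention is needed before any of them can be read: the level is ωB97M-V/def2-TZVP//B3LYP-D3(BJ)/def2-SVP in the gas phase and the energies are given in electronic energy, unless something else is named; a barrier is counted from the complex of the two partners. What does it cost to bring each molecule into the shape that it has at the saddle point, and what comes back from their contact? The breakdown is this: the 13.1 kcal/mol of electronic energy to distort partner A, the 4.9 kcal/mol of electronic energy to distort partner B and the electronic interaction energy of -10.7 kcal/mol between them add up to the barrier of 7.3 kcal/mol in electronic energy above the separated molecules at B3LYP-D3(BJ)/def2-SVP in the gas phase. How is that cost shared between the two? On this point, the electronic distortion energy of partner B at B3LYP-D3(BJ)/def2-SVP in the gas phase, 4.9 kcal/mol, is smaller than that of partner A, 13.1 kcal/mol. Where does the path end? The ring closure comes with a -71.1 kcal/mol reaction energy in electronic energy between the minima at the two ends of the path at ωB97M-V/def2-TZVP//B3LYP-D3(BJ)/def2-SVP in the gas phase. The last question is the height of the climb from the complex. For this the computed path has a barrier in electronic energy above the complex of the two partners at ωB97M-V/def2-TZVP//B3LYP-D3(BJ)/def2-SVP in the gas phase that comes to 13.8 kcal/mol. As to that height, the blind forecast of 9.0 kcal/mol for the barrier in electronic energy above the complex of the two partners at ωB97M-V/def2-TZVP//B3LYP-D3(BJ)/def2-SVP in the gas phase lies 4.8 kcal/mol under the calculated value.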